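`N#CC[C:3]#[N+:8][S-:7].C[C:4](C)=[CH:9]C=O`

Look at the two drawings first. Each starts from a chain of carbon, nitrogen and sulfur, C3, N8 and S7, with a triple bond from C3 to N8, a formal plus charge on N8 and a formal minus charge on S7. Each chain meets the same enal, `C[C:4](C)=[CH:9]C=O`. In that partner C4 carries two methyl groups, and C9 carries a hydrogen and the aldehyde group. C3-C4 forms, S7-C9 forms, C3-N8 drops to a double bond, and C4-C9 drops to a single bond. The product, `C[C:4]1(C)[C:3](CC#N)=[N:8][S:7][C@H:9]1C=O` in the cyanomethyl case, is a five-membered ring with sulfur and nitrogen side by side.

The one change sits directly on C3, an atom that takes on a new bond. The cyanomethyl member starts from `N#CC[C:3]#[N+:8][S-:7]` and the methyl member from `C[C:3]#[N+:8][S-:7]`. In the cyanomethyl group a methylene carbon stands between C3 and the cyano group.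

The forecaster reasoned that the enal was the electron-poor partner and that the dipole had to donate electron density into its alkene. A methyl group on C3 should help that donation, and the cyano group should pull electron density away. The longer cyanomethyl group would also have to turn aside as C3 approached the two methyl groups on C4. The forecaster concluded that the methyl member would have the lower barrier and that neither effect would be large.

For what follows, energies are given in electronic energy at ωB97M-V/def2-TZVP//B3LYP-D3(BJ)/def2-SVP in the gas phase, unless something else is named, and a barrier is counted from the separated molecules. Concerning the order of the two members, the blind forecast that the methyl member would have the lower barrier does not hold: the barrier in electronic energy above the separated molecules at ωB97M-V/def2-TZVP//B3LYP-D3(BJ)/def2-SVP in the gas phase for the methyl member, 11.0 kcal/mol, is higher than that for the cyanomethyl member, 7.7 kcal/mol. The blind forecast of 1.5 kcal/mol for the gap by which the methyl member would lie below the other, both barriers taken in electronic energy above the separated molecules at ωB97M-V/def2-TZVP//B3LYP-D3(BJ)/def2-SVP in the gas phase, came out 4.8 kcal/mol too large. In the calculation, the barrier in electronic energy above the separated molecules at ωB97M-V/def2-TZVP//B3LYP-D3(BJ)/def2-SVP in the gas phase of the methyl member lies 3.3 kcal/mol above that of the cyanomethyl member.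

Now to the two transition states. By bond order is meant the Wiberg bond order in the IAO basis, by charge the IAO charge, at B3LYP-D3(BJ)/def2-SVP. The transition state is early in both members. The bond to ask about at the start is the new one on C3, the atom that carries the change. C3-C4 at the transition state of the cyanomethyl member, 2.23 Å, is longer than that bond at the transition state of the methyl member, 2.19 Å. The other new bond, at the sulfur end, comes next. S7-C9 at the transition state of the methyl member, 2.74 Å, is shorter than that bond at the transition state of the cyanomethyl member, 2.80 Å.

Back on C3, the optimised structures have a charge of 0.10 e on C3 at the transition state of the cyanomethyl member and a charge of 0.12 e on C3 at the transition state of the methyl member. For the remaining reacting atoms, the two members are about the same in the charge on S7, the charge on C4 and the charge on C9, all at the transition state.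

That leaves the end of the step, the closed ring. At the product side, the reaction energy in electronic energy between the separate, relaxed molecules of the two sides at ωB97M-V/def2-TZVP//B3LYP-D3(BJ)/def2-SVP in the gas phase for the cyanomethyl member, -54.2 kcal/mol, is lower than that for the methyl member, -46.4 kcal/mol.

For a second reading of the two barriers, from the method that built the geometries, the barrier in electronic energy above the separated molecules at B3LYP-D3(BJ)/def2-SVP in the gas phase for the cyanomethyl member, 2.6 kcal/mol, is lower than that for the methyl member, 5.8 kcal/mol.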